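`COc1ccc(/[C:5](C)=[S+:7]/[O-:8])cc1.FC(F)(F)[C:2]#[CH:9]>>COc1ccc([C@:5]2(C)[S:7][O:8][C:2](C(F)(F)F)=[CH:9]2)cc1`

`C/[C:5](C1CCCC1)=[S+:7]\[O-:8].FC(F)(F)[C:2]#[CH:9]>>C[C@:5]1(C2CCCC2)[S:7][O:8][C:2](C(F)(F)F)=[CH:9]1`

The two reactions drawn here belong to one class: read from left to right, each is a 1,3-dipolar cycloaddition of a sulfine (a thiocarbonyl oxide) to an alkyne.

Between the two structures a single group changes: the substituent on C5 of the sulfine is a 4-methoxyphenyl ring in the 4-methoxyphenyl member and a cyclopentyl ring in the cyclopentyl member. In both members C5 also bears a methyl group and is double-bonded to S7, and S7 is singly bonded to O8; S7 is drawn with a formal positive charge and O8 with a formal negative one. The partner is one and the same alkyne, with a triple bond between C2 and C9: C2 bears a trifluoromethyl group and C9 a hydrogen. Two bonds form in each reaction, C5-C9 and O8-C2. No bond breaks as drawn. C5-S7 drops to a single bond, and C9-C2, a triple bond in the alkyne, is a double bond in the product. The changed group sits directly on C5, one of the two atoms of the new bond C5-C9. In each product a neutral five-membered ring runs through C5, S7, O8, C2 and C9, and C5 is a saturated ring carbon that holds the methyl group and the changed group.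

Each structure is the one optimised at B3LYP-D3(BJ)/def2-SVP, whatever the level of its energy; for either member a barrier is the height above the separated molecules; the numbers compared are electronic energies in the gas phase; which barrier is the lower is said only for gaps over 1.0 kcal/mol.

At M06-2X/def2-TZVP, the 4-methoxyphenyl member has a barrier of 19.4 kcal/mol and the cyclopentyl member one of 21.9 kcal/mol; the 4-methoxyphenyl member's is the lower by 2.5 kcal/mol.

At ωB97M-V/def2-TZVP the barrier is 18.5 kcal/mol for the 4-methoxyphenyl member and 21.2 kcal/mol for the cyclopentyl member: the 4-methoxyphenyl member has the lower barrier, by 2.7 kcal/mol.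

With the change of level the 4-methoxyphenyl member's barrier moves by -0.9 kcal/mol and the cyclopentyl member's by -0.7 kcal/mol; the cyclopentyl member's barrier less the 4-methoxyphenyl member's makes a gap of +2.5 kcal/mol before the change and of +2.7 kcal/mol after, a move of 0.2 kcal/mol.

For the 566 pairs counted in this class, which 461 reactions make up, the same change of level moves a barrier by 0.6 kcal/mol in the median and a pair's gap by 0.2 kcal/mol, sizes without sign; eight of ten gaps move by 0.5 kcal/mol or less; where the gap is called at M06-2X/def2-TZVP, in 259 pairs, the order holds at ωB97M-V/def2-TZVP in 251, turns in none and is too close to call in 8; this pair is among those counted.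

Where a further pair of the class comes in, the gap at ωB97M-V/def2-TZVP is usually found within 0.5 kcal/mol of the gap at M06-2X/def2-TZVP; a barrier by itself moves by 0.6 kcal/mol in the median, at least twice as far as a gap (0.2 kcal/mol); none of these numbers says how accurate either level is.

For this pair the gap's move is 0.2 kcal/mol: within the 0.5 kcal/mol that covers eight cases of ten; the pair's order holds: the 4-methoxyphenyl member has the lower barrier at M06-2X/def2-TZVP and at ωB97M-V/def2-TZVP.

How often such an estimate holds was counted on some computed cases of the class; for further cases it may hold less often.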